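The forecaster reasoned from `c1(nc(cc(n1)-c1c(Nc2cc[nH]n2)nc2n1[n:6]ccc2)NC)C.c1cc([CH2:8][Br:5])ccc1F>>Cc1nc(cc(n1)-c1n2[n+:6](cccc2nc1Nc1cc[nH]n1)[CH2:8]c1ccc(cc1)F)NC.[Br-:5]` that a neutral pair would become a cation and an anion. What happens here is a substitution of halide by the ring nitrogen of a pyridine-type heteroarene. What can be read off with certainty? N6 is a ring nitrogen bonded to the bridgehead nitrogen of the fused ring system, and C8 is the methylene carbon between the fluorophenyl ring and Br5. N6-C8 forms and C8-Br5 breaks; in the product N6 bears the positive charge and Br5 is bromide.

The rest has to be estimated. What would that separation of charge cost? The forecaster reasoned that attraction within the transition state would have to pay for it almost entirely. The ring on C8 should help, and the large substrate with its amino groups should help to carry the positive charge. The forecaster judged N6 only a moderate nucleophile, and it expected a further cost from the neighbouring pyrimidinyl group. The forecaster reasoned that bringing two molecules together would add an entropy cost on top of the electronic barrier.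

How far would the two bonds stretch? The forecaster expected C8-Br5 to be strongly stretched at the saddle point. N6-C8 should be somewhat long as well, because the benzylic centre should give a loose transition state and the pyrimidinyl group should resist close approach.

Each of these questions now needs a number. Barriers start from the separated molecules, as gas-phase free energy (298 K, 1 atm, low modes after Grimme), unless said otherwise. A neural network potential named OrbMol v2 provided both geometries and energies.

What, then, does the step cost? The calculation arrives at a 47.8 kcal/mol barrier. The blind forecast of 31.0 kcal/mol for the barrier turned out 16.8 kcal/mol too low. The path began from one initial conformer.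

What do the bonds look like at the saddle point? One definition has to be fixed beforehand: Wiberg bond orders and charges were computed with GFN2-xTB. Take the forming bond. The product carries N6-C8 measuring 1.47 Å in the path's last minimum, and the saddle point shows an N6-C8 separation of 1.87 Å at the saddle point. The guess of 2.05 Å for N6-C8 turned out 0.18 Å too long. How far has that bond formed there? The computed structure shows a bond order of 0.47 for N6-C8.

And the bond to bromine? The reactant carries C8-Br5 measuring 1.95 Å at the reactant end. The transition state pairs a bond order of 0.31 for C8-Br5 in the transition state with C8-Br5 of length 2.74 Å at the saddle. The forecast of 2.50 Å for C8-Br5 came out 0.24 Å too short. The potential was trained to match ωB97M-V in def2-TZVPD.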